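Here is the problem as it is set. The reaction is `C[C@H:3]1[O:7][C@H:8]2CC[C@H:1]21>>C[CH:3]=[O:7].C1C[CH:8]=[CH:1]1`. You are asked how high the barrier above the reactant is, and what the C3-C1 and O7-C8 distances are at the transition state. Bond orders (Wiberg, IAO basis) and IAO charges are ours, at B3LYP-D3(BJ)/def2-SVP on the geometries of the data set of Grambow, Pattanaik and Green, as is any energy named at that level. The saddle point and the energies at ωB97X-D3/def2-TZVP are that set's own: electronic energies in the gas phase, each side as the set optimised it, the molecules of a side together as one complex. The set checked that the motion of the imaginary mode fits the bonds that change, and it reports no path followed down from the saddle point.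

Read the structures with me. In the reactant, C3, O7, C8 and C1 make up a four-membered ring containing oxygen, and C8 and C1 also belong to a four-membered carbon ring. Which bonds change? C3-C1 breaks and O7-C8 breaks. In the products, C3-O7 rises to a double bond and C8-C1 rises to a double bond. What shape has the transition state? The reacting atoms form a ring of four atoms.

What would you say with the structures alone? The forecaster reasoned that C3-C1 should stretch the more easily, since C3 bears a methyl group and the oxygen, which it thought would stabilise whatever character develops there. It reasoned that O7-C8 should be the stronger and more polar bond, so it expected that bond to be stretched less at the transition state. The forecaster thought the barrier should be high, since two sigma bonds are given up for scant new bonding. It expected the opening of the fused rings and the substituents on C3 to take something off that height, though it thought the relief would be only partial.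

Now the carbon-carbon bond. In the optimised structures you find a C3-C1 distance of 1.54 Å in the reactant and a C3-C1 distance of 1.87 Å at the transition state. The forecast of 2.25 Å for C3-C1 was 0.38 Å too long. And the carbon-oxygen bond? Here the geometries show an O7-C8 distance of 1.43 Å in the reactant and an O7-C8 distance of 2.10 Å at the transition state. On this second length: the forecast of 1.95 Å for O7-C8 was 0.15 Å too short, which counts as a hit. But the guess that O7-C8 would be stretched less than C3-C1 did not hold: O7-C8 is the more stretched of the two.

How high is the climb? The calculation gives a 65.1 kcal/mol barrier above the reactant. As for that height, the blind forecast of 48.0 kcal/mol for the barrier was 17.1 kcal/mol too low. Across the whole step the data set has a reaction energy of 8.5 kcal/mol. For the way back that leaves a 56.6 kcal/mol reverse barrier above the products' complex.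

The answer: a barrier of 65.1 kcal/mol above the reactant at ωB97X-D3/def2-TZVP; C3-C1 at 1.87 Å and O7-C8 at 2.10 Å at the transition state.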